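`[CH:9]#[N+:2][CH2-:3].C1COC([C:8]#[CH:1])O1`

C9-C1 and C3-C8 are the two bonds that have to be made in `[CH:9]#[N+:2][CH2-:3].C1COC([C:8]#[CH:1])O1>>C1COC([C:8]2=[CH:1][CH:9]=[N:2][CH2:3]2)O1`. The step drawn here, read from left to right, is a 1,3-dipolar cycloaddition of a nitrile ylide to an alkyne. The nitrile ylide `[CH:9]#[N+:2][CH2-:3]` is a chain of three heavy atoms: C9 carries one hydrogen and a triple bond to N2, N2 bears the formal positive charge, and C3 is a methylene end with the formal negative charge. The alkyne `[CH:1]#[C:8]C1OCCO1` is terminal: C1 carries a hydrogen, and C8 carries a five-membered ring of two oxygens and three carbons, attached through the ring carbon that stands between the two oxygens. C9-C1 joins the two reacting carbons that bear one hydrogen each, and C3-C8 joins the methylene end to the carbon with the ring substituent. The product `[CH:9]1=[N:2][CH2:3][C:8](C2OCCO2)=[CH:1]1` contains a new five-membered ring of C8, C1, C9, N2 and C3, with no formal charge. C1-C8, a triple bond in the alkyne, is a double bond there, and C9 is joined to N2 by a double bond. Gas phase, electronic energies, barriers from the complex of the two partners; the geometries come from B3LYP-D3(BJ)/def2-SVP. +0.1 kcal/mol: by so much this step's barrier moves from M06-2X/def2-TZVP, 10.3 kcal/mol, to ωB97M-V/def2-TZVP, 10.4 kcal/mol. Among the 42 steps of its class computed alike the median move is -0.2 kcal/mol; between -0.5 kcal/mol and +0.3 kcal/mol lie eight of ten: this step lies inside that span. The class's median move is small, -0.2 kcal/mol, so it is the allowance that counts; what carries over to a next step computed alike is the barrier at M06-2X/def2-TZVP plus the class's median, with an allowance of 0.5 kcal/mol, as an estimate of the barrier at ωB97M-V/def2-TZVP: of the steps counted, eight of ten or more bear that out. If nothing is added, this step's barrier at M06-2X/def2-TZVP is 0.1 kcal/mol off the one at ωB97M-V/def2-TZVP; the sum with the median, 10.1 kcal/mol, is 0.3 kcal/mol off, within the allowance; here the barrier at M06-2X/def2-TZVP taken as it is lies nearer than the sum. This step belongs to the 42 steps counted.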